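Drawn as `C1C[C@]2([C@@H](CCC([C@@H]2C/C=C(\CC(=O)OCC)[C:6]([O-:8])=O)=C)C(C)(C1)C)C.[CH3:4][Cl:1]>>C(=C(\[C:6](=O)[O:8][CH3:4])CC(=O)OCC)/C[C@H]1C(=C)CC[C@H]2C(C)(C)CCC[C@@]21C.[Cl-:1]`, the step has one bond to make, O8-C4, and one bond to break, C4-Cl1. In kind, the step is an SN2 attack on an alkyl halide by a carboxylate. O8 belongs to the carboxylate of the substrate, whose carbon is C6; C4 is the methyl carbon of the chloromethane and carries Cl1. The formal negative charge stands on O8 in the reactants and on Cl1 in the products, where O8 bears the methyl group and chloride stands alone. The ethyl ester group, the exocyclic methylene and the two fused six-membered rings are drawn alike on both sides.

How high does the saddle point between these two sides lie? Does one saddle point carry one number, or several? Which kind of energy is quoted, and from which zero is it counted? Counting starts at the separated molecules, in gas-phase electronic energy, save where noted. The neural network potential OrbMol v2 produced both energies and geometries. The calculation gives the step a barrier of 4.7 kcal/mol, in electronic energy, above the isolated molecules. The path began from one initial conformer.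

The next kind of energy at hand is free energy, with its treatment of low modes. In the treatment after Grimme, the entropy of each vibration lies between that of a harmonic oscillator and that of a free rotor, and the softer the vibration, the closer it comes to the rotor, while zero-point energy and enthalpy stay harmonic. Free energy (298 K and 1 atm, Grimme's treatment of low modes) instead of electronic energy lifts the barrier from the separated molecules by 11.6 kcal/mol. With these terms included, this step carries a barrier of 16.3 kcal/mol, in free energy, above the separate molecules.

From where is the barrier counted? The substrate and the chloromethane offer two zeros, the molecules apart and the two partners together. Counting from the complex of the two partners instead of the isolated molecules puts 11.3 kcal/mol on the electronic barrier. The step there has a barrier of 16.0 kcal/mol, in electronic energy, above the complex of the two partners. Beside it stands a barrier of 17.2 kcal/mol, in free energy, above the two partners' complex. The potential aims to copy ωB97M-V/def2-TZVPD.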